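The step, with labels on the reacting atoms, is drawn as `C[C:3](/[CH:7]=[N:2]/c1ccc(-c2ccccn2)cc1)=[N+:1]=[N-:6]>>C[c:3]1[cH:7][n:2](-c2ccc(-c3ccccn3)cc2)[n:6][n:1]1`. The step drawn here, read from left to right, is a ring closure of an alpha-diazoimine to a 1,2,3-triazole.

C3 carries a methyl group and also the diazo unit: C3 is doubly bonded to N1, and N1 is doubly bonded to the terminal nitrogen N6, with a formal positive charge on N1 and a formal negative charge on N6. The other neighbour of C3 is C7, a carbon that bears one hydrogen and is doubly bonded to the imine nitrogen N2. N2 bears a benzene ring, and para to N2 this benzene ring carries a pyridine ring, attached through the carbon next to the pyridine nitrogen. In the reactant the chain from N2 to N6 is open: these two nitrogens stand at its two ends and share no bond. The product is a triazole, a five-membered ring of two carbons and three adjacent nitrogens, and it carries no formal charges. The new bond is N2-N6, and it closes the ring. No pair of atoms bonded in the reactant is separated in the product. N2-C7 and C3-N1 drop to single bonds, and C7-C3 rises to a double bond. In the ring, N6 lies between N2 and N1, and N2 is the nitrogen that bears the benzene ring.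

By reaction energy is meant the difference between the minima at the two ends of the path; the energies are electronic, in the gas phase; the geometries come from B3LYP-D3(BJ)/def2-SVP and stay the same at both levels. For this step the calculation gives a reaction energy of -21.0 kcal/mol at B3LYP-D3(BJ)/def2-SVP and of -26.2 kcal/mol at ωB97M-V/def2-TZVP; that is a shift of -5.2 kcal/mol. Among the 38 steps counted for this class, the same change of level shifts the reaction energy by -5.1 kcal/mol in the median, by -5.4 kcal/mol to -4.7 kcal/mol in eight of ten; this step is among those counted and lies inside that span. For a further step in this class, take 5.1 kcal/mol off its reaction energy at B3LYP-D3(BJ)/def2-SVP to estimate the one at ωB97M-V/def2-TZVP, usually to within 0.4 kcal/mol (how far that span reaches from its median); it is the shift's spread that the margin measures: how near either level comes to the true value is another matter. Worked on this step, -21.0 kcal/mol less 5.1 kcal/mol makes -26.1 kcal/mol; the calculation at ωB97M-V/def2-TZVP has -26.2 kcal/mol, a gap of 0.1 kcal/mol, inside the margin.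

How often such an estimate holds was counted on some computed cases of the class; for further cases it may hold less often.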